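`Clc1ccc([N:1]=[N+:3]=[N-:6])cc1.C/[CH:9]=[CH:4]/OC(F)(F)F`

On one side of this step a para-chlorophenyl ring is bonded to N1, and N3 and N6 run on from it in a chain: `Clc1ccc([N:1]=[N+:3]=[N-:6])cc1`. On the other side, `C/[CH:9]=[CH:4]/OC(F)(F)F`, C4 carries the trifluoromethoxy group through its oxygen, and C9 carries a methyl group.

How do these two molecules join? The whole change, as drawn, is `Clc1ccc([N:1]=[N+:3]=[N-:6])cc1.C/[CH:9]=[CH:4]/OC(F)(F)F>>C[C@@H:9]1[N:6]=[N:3][N:1](c2ccc(Cl)cc2)[C@H:4]1OC(F)(F)F`. N1-C4 and N6-C9 are the two new bonds, and they close a five-membered ring that also holds N3 in the product. C4-C9 drops to a single bond, and N1-N3 drops to a single bond.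

As drawn, from left to right, this step is a 1,3-dipolar cycloaddition of an azide to an alkene.

Where do the structures come from? The saddle point and the minima on both sides were optimised at B3LYP-D3(BJ)/def2-SVP, and each other level used here is a single point on those geometries.

That leaves three questions open. How high is the barrier at each level, what reaction energy does each level give, and how far does each barrier stand from the one at the geometry's own level?

Energies are given in electronic energy at B3LYP-D3(BJ)/def2-SVP in the gas phase and a barrier is counted from the separated molecules, unless something else is named.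

Take the barrier. For the geometry's own level, the calculation arrives at a 14.5 kcal/mol barrier at B3LYP-D3(BJ)/def2-SVP in the gas phase, in electronic energy, above the separated molecules.

The first single point comes to a 21.8 kcal/mol barrier at B3LYP/6-31G(d)//B3LYP-D3(BJ)/def2-SVP in the gas phase, in electronic energy, above the separated molecules.

The next one yields a 19.2 kcal/mol barrier at PBE0-D3(BJ)/def2-TZVP//B3LYP-D3(BJ)/def2-SVP in the gas phase, in electronic energy, above the separated molecules.

One name then appears with two basis sets, and the first of this pair brings a 19.6 kcal/mol barrier at M06-2X/6-311+G(d,p)//B3LYP-D3(BJ)/def2-SVP in the gas phase, in electronic energy, above the separated molecules.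

The second of the pair brings a 23.9 kcal/mol barrier at M06-2X/def2-TZVP//B3LYP-D3(BJ)/def2-SVP in the gas phase, in electronic energy, above the separated molecules.

The series closes with a 20.6 kcal/mol barrier at ωB97X-D/6-311+G(d,p)//B3LYP-D3(BJ)/def2-SVP in the gas phase, in electronic energy, above the separated molecules.

Now the reaction energies, in the same order of levels. The optimised structures themselves yield a -31.8 kcal/mol reaction energy at B3LYP-D3(BJ)/def2-SVP in the gas phase, in electronic energy, between the separate, relaxed molecules of the two sides.

The first single point comes to a -26.1 kcal/mol reaction energy at B3LYP/6-31G(d)//B3LYP-D3(BJ)/def2-SVP in the gas phase, in electronic energy, between the separate, relaxed molecules of the two sides.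

Next stands a -33.4 kcal/mol reaction energy at PBE0-D3(BJ)/def2-TZVP//B3LYP-D3(BJ)/def2-SVP in the gas phase, in electronic energy, between the separate, relaxed molecules of the two sides.

The pair with one name brings a -35.3 kcal/mol reaction energy at M06-2X/6-311+G(d,p)//B3LYP-D3(BJ)/def2-SVP in the gas phase, in electronic energy, between the separate, relaxed molecules of the two sides.

Its second member brings a -30.9 kcal/mol reaction energy at M06-2X/def2-TZVP//B3LYP-D3(BJ)/def2-SVP in the gas phase, in electronic energy, between the separate, relaxed molecules of the two sides.

The series closes with a -35.4 kcal/mol reaction energy at ωB97X-D/6-311+G(d,p)//B3LYP-D3(BJ)/def2-SVP in the gas phase, in electronic energy, between the separate, relaxed molecules of the two sides.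

How far, then, does each barrier stand from that of the geometry's own level? Beginning with the first single point, with B3LYP-D3(BJ)/def2-SVP as the reference, B3LYP/6-31G(d)//B3LYP-D3(BJ)/def2-SVP gives a barrier, counted from the separated molecules, that is 7.3 kcal/mol higher, in electronic energy in the gas phase.

Next in the series, with B3LYP-D3(BJ)/def2-SVP as the reference, PBE0-D3(BJ)/def2-TZVP//B3LYP-D3(BJ)/def2-SVP gives a barrier, counted from the separated molecules, that is 4.7 kcal/mol higher, in electronic energy in the gas phase.

For the first of the pair, with B3LYP-D3(BJ)/def2-SVP as the reference, M06-2X/6-311+G(d,p)//B3LYP-D3(BJ)/def2-SVP gives a barrier, counted from the separated molecules, that is 5.1 kcal/mol higher, in electronic energy in the gas phase.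

For the second of the pair, with B3LYP-D3(BJ)/def2-SVP as the reference, M06-2X/def2-TZVP//B3LYP-D3(BJ)/def2-SVP gives a barrier, counted from the separated molecules, that is 9.4 kcal/mol higher, in electronic energy in the gas phase.

Finally, with B3LYP-D3(BJ)/def2-SVP as the reference, ωB97X-D/6-311+G(d,p)//B3LYP-D3(BJ)/def2-SVP gives a barrier, counted from the separated molecules, that is 6.1 kcal/mol higher, in electronic energy in the gas phase.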